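The diene `[CH2:8]=[CH:4]/[CH:6]=[CH:5]/F` carries a fluorine atom on C5, while its other terminus, C8, is an unsubstituted methylene end. In the ring ketone `CO[C:1]1=[CH:3]CCC1=O`, C1 bears a methoxy group and is bonded to the carbonyl carbon; C3 bears one hydrogen and is joined to a ring methylene group. In the same step C8-C3 forms and C5-C1 forms. C8-C4, C6-C5 and C3-C1 each drop to a single bond, and C4-C6 rises to a double bond. The reacting atoms form a ring of six atoms at the endo transition state, and the product is `CO[C@:1]12C(=O)CC[C@H:3]1[CH2:8][CH:4]=[CH:6][C@H:5]2F`, in which C1 has four substituents other than hydrogen.

The forecaster reasoned that the two partners are only moderately matched electronically. It reasoned that the methoxy group on C1 acts as a donor and dampens the electron-poor character of the enone. The forecaster thought that building a quaternary centre at C1 would add to the barrier. Fluorine was expected to help slightly as a weak donor, but it was also expected to add contact where two substituted carbons meet. The five-membered ring was expected to constrain the geometry of attack. For the reaction energy, the forecaster argued that turning two pi bonds into two sigma bonds should release much energy, and that the quaternary centre and the cis-fused bicycle would take part of it back.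

As a convention, energies are given in electronic energy at ωB97M-V/def2-TZVP//B3LYP-D3(BJ)/def2-SVP in the gas phase, unless something else is named, and a barrier is counted from the separated molecules. For the climb to the saddle point, the calculation gives a barrier of 20.4 kcal/mol in electronic energy above the separated molecules at ωB97M-V/def2-TZVP//B3LYP-D3(BJ)/def2-SVP in the gas phase. On this quantity, the blind forecast of 25.0 kcal/mol for the barrier in electronic energy above the separated molecules at ωB97M-V/def2-TZVP//B3LYP-D3(BJ)/def2-SVP in the gas phase was 4.6 kcal/mol too high. The product side is described by a reaction energy of -37.5 kcal/mol in electronic energy between the separate, relaxed molecules of the two sides at ωB97M-V/def2-TZVP//B3LYP-D3(BJ)/def2-SVP in the gas phase. The blind forecast of -32.0 kcal/mol for the reaction energy in electronic energy between the separate, relaxed molecules of the two sides at ωB97M-V/def2-TZVP//B3LYP-D3(BJ)/def2-SVP in the gas phase was 5.5 kcal/mol too high. The same saddle point can be evaluated with other methods: keeping the structures of the saddle point and of the minima on both sides as B3LYP-D3(BJ)/def2-SVP gave them, the barrier in electronic energy above the separated molecules in the gas phase is 11.0 kcal/mol at B3LYP-D3(BJ)/def2-SVP, 22.3 kcal/mol at B3LYP/6-31G(d), 17.0 kcal/mol at M06-2X/6-311+G(d,p), 9.7 kcal/mol at PBE0-D3(BJ)/def2-SVP and 20.4 kcal/mol at ωB97M-V/def2-TZVP. Taken against the geometry's own method, going from B3LYP-D3(BJ)/def2-SVP to B3LYP/6-31G(d)//B3LYP-D3(BJ)/def2-SVP, in electronic energy in the gas phase, raises the barrier, counted from the separated molecules, by 11.3 kcal/mol. Likewise, going from B3LYP-D3(BJ)/def2-SVP to M06-2X/6-311+G(d,p)//B3LYP-D3(BJ)/def2-SVP, in electronic energy in the gas phase, raises the barrier, counted from the separated molecules, by 6.0 kcal/mol. Finally, going from B3LYP-D3(BJ)/def2-SVP to PBE0-D3(BJ)/def2-SVP//B3LYP-D3(BJ)/def2-SVP, in electronic energy in the gas phase, lowers the barrier, counted from the separated molecules, by 1.3 kcal/mol.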